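`CC(C)/[CH:2]=[S+:5]/[O-:8].CC/[CH:3]=[CH:6]\C>>CC[C@H:3]1[O:8][S:5][C@H:2](C(C)C)[C@H:6]1C`

`CC(C)/[CH:2]=[S+:5]/[O-:8].C/[CH:6]=[CH:3]\OC(F)(F)F>>CC(C)[C@H:2]1[S:5][O:8][C@H:3](OC(F)(F)F)[C@@H:6]1C`

Read from left to right, both reactions drawn here are of one class: each is a 1,3-dipolar cycloaddition of a sulfine (a thiocarbonyl oxide) to an alkene.

The sulfine is the same molecule in both the ethyl member and the trifluoromethoxy member. Its C2 carries an isopropyl group and a hydrogen and is double-bonded to S5, and S5 is bonded to O8, with a formal plus charge on S5 and a formal minus charge on O8. The alkene has its double bond between C3 and C6 in both members, and C6 carries a methyl group and a hydrogen. The bond work on the page is also shared. C2-C6 forms at one end of the sulfine and O8-C3 forms at the other, while C2-S5 drops to a single bond and C6-C3 drops to a single bond. No atom leaves. The one change is the group on C3, directly on an atom that takes on a new bond. The ethyl member has a two-carbon chain there, joined through carbon. The trifluoromethoxy member has an oxygen joined to C3, and that oxygen carries a carbon with three fluorines. Each product is a neutral saturated five-membered ring running C3, O8, S5, C2, C6, with isopropyl on C2, methyl on C6, and the ethyl or trifluoromethoxy group on C3.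

The two barriers have one kind of zero: the separated molecules; electronic energy and the level B3LYP-D3(BJ)/def2-SVP hold for every barrier here; one set of geometries, from the gas phase, serves both media; gaps of 1.0 kcal/mol or less are left uncalled.

In the gas phase the calculation gives 7.8 kcal/mol for the ethyl member and 9.3 kcal/mol for the trifluoromethoxy member: the two lie 1.5 kcal/mol apart, and the ethyl member has the lower barrier.

For the ethyl member the barrier in a conductor-like polarizable continuum model of toluene is 9.0 kcal/mol, for the trifluoromethoxy member it is 10.4 kcal/mol; between the two lies a gap of 1.4 kcal/mol, the ethyl member being the lower.

The change from the gas phase to the conductor-like model of toluene moves the ethyl member's barrier by +1.2 kcal/mol and the trifluoromethoxy member's by +1.1 kcal/mol; the gap between the two, counted as the trifluoromethoxy member's barrier less the ethyl member's, changes from +1.5 kcal/mol to +1.4 kcal/mol, by 0.1 kcal/mol.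

With 436 pairs of 356 reactions of this class counted, the sizes of the moves have these medians: 1.2 kcal/mol for a barrier, 0.3 kcal/mol for a gap; for eight of ten gaps the move is 0.6 kcal/mol or less; the order that is called in the gas phase, in 297 pairs, stands in the conductor-like model of toluene in 272, is turned round in none and is too close to call in 25; this pair is one of those counted.

For a further pair of this class, the estimate of the gap in the conductor-like model of toluene is the gap in the gas phase, to within 0.6 kcal/mol in eight cases of ten; a barrier by itself moves by 1.2 kcal/mol in the median, at least twice as far as a gap (0.3 kcal/mol); these numbers are on the change of medium alone, not on how true the continuum model is.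

This pair's own move of the gap, 0.1 kcal/mol, lies within the 0.6 kcal/mol of eight in ten; the pair's order holds: the ethyl member has the lower barrier in the gas phase and in the conductor-like model of toluene.

How often such an estimate holds was counted on some computed cases of the class; for further cases it may hold less often.

A basis as small as def2-SVP describes oxidised sulfur poorly. With the geometries unchanged, a better level, ωB97M-V/def2-TZVP, gives gas-phase barriers of 18.7 kcal/mol for the ethyl member and 21.0 kcal/mol for the trifluoromethoxy member.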